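How high is the barrier in this molecule? Turn to the drawing, where you find a sulfonyl group joining a ring nitrogen to an indoline that holds a fluorobenzyl group on its own nitrogen: `O=S(=O)(Nc1cc2c(N(CC2)Cc2ccc(F)cc2)cc1)[N:7]1[CH2:3][C@@H:6]([CH2:1][C@@H:5]([CH3:4])[CH2:2]1)[CH3:8]`. No bond forms or breaks: this is a piperidine ring moving out of its chair. Which atoms move? Follow the ring C5-C2-N7-C3-C6-C1 and you see that N7 carries the sulfonyl group, C5 carries the methyl group C4, and C6 carries the methyl group C8. Between those two methyl-bearing carbons sits C1. Both geometries and energies were taken from OrbMol v2, which is a neural network potential. C4 on C5 is axial and C8 on C6 is equatorial in the starting chair.

The forecaster took the methyl pair on C5 and C6 as a trans arrangement and judged that the starting chair already carried some strain. That strain seemed modest, because the flattened nitrogen left C4 with only a single full syn-axial contact. The forecaster then reasoned that the usual gap between chair and twist-boat would shrink here, as the twist could swing C4 outward while C8 stayed in a roomy site. The flattened nitrogen was thought to tolerate the changed torsions, although a slight loss of the sulfonyl group's alignment with the nitrogen lone pair was taken to offset a little of the gain. The aryl arm and the fluorobenzyl indoline were treated as spectators. The barrier was pictured as a half-chair-like geometry with eclipsing along the carbon side of the ring, and the forecaster placed it slightly below the usual figure, as the planar nitrogen softened it and the relief of the axial methyl lowered it further.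

Now turn to the calculation. The potential mimics ωB97M-V/def2-TZVPD. What does the ring do? From the chair the ring moves to a twist-boat. How does its shape change along the way? The ring's puckering amplitude is 0.56 Å in the chair, 0.57 Å at the top and 0.76 Å in the twist-boat. In the chair the angle sum at N7 is about 360°, at the top 357°, in the twist-boat about 355°. The measure is gas-phase electronic energy, from the first minimum. How high, then, is the barrier? The ring needs a climb of 6.7 kcal/mol to the saddle point. The barrier is that of a single initial conformer. The end lies 1.6 kcal/mol above the start. From that end point, the ring faces a barrier of 5.1 kcal/mol for the way back. How did the forecast fare? On the barrier the forecaster said 9.0 kcal/mol, which is 2.3 kcal/mol too high. For end minus start the guess came to 3.5 kcal/mol, 1.9 kcal/mol too high. Keep two last points in mind as you read these numbers. A chair with an axial group need not be the lower of the ring's two chairs. The step ends short of the other chair, which was left out.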